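`C1CC1[N+:5](=[CH2:1])[O-:6].N#C/[CH:4]=[CH:7]\C#N>>N#C[C@@H:4]1[CH2:1][N:5](C2CC2)[O:6][C@@H:7]1C#N`

`CC[N+:5](=[CH2:1])[O-:6].N#C/[CH:4]=[CH:7]\C#N>>CC[N:5]1[CH2:1][C@H:4](C#N)[C@H:7](C#N)[O:6]1`

The two reactions shown share their class: either one, taken from left to right as drawn, is a 1,3-dipolar cycloaddition of a nitrone to an alkene.

The single change between the two structures is the group on N5 of the nitrone: a cyclopropyl ring in the cyclopropyl member, an ethyl group in the ethyl member. The left-hand side of each reaction holds two separate molecules. One is the nitrone, with a double bond between C1 and N5, a positive formal charge on N5 and a negative formal charge on O6. The other, alike in both members, is an alkene with a double bond between C4 and C7 and one cyano group on each of those carbons. The right-hand side of each reaction holds one uncharged molecule, a five-membered ring running N5, C1, C4, C7, O6 and back to N5. In both members two bonds form, C1-C4 and O6-C7. C1-N5 drops to a single bond, and C4-C7 drops to a single bond. The formal charges on N5 and O6 are gone. The changed group sits on N5 on both sides of each reaction, directly on an atom whose bonds change. On the left-hand side N5 carries the double bond to C1; on the right-hand side N5 is a ring atom, and the group stands outside the five-membered ring.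

A difference of 1.0 kcal/mol or less is too close to call; above that, the lower reaction energy is the more negative or less positive one; at neither level is a structure relaxed again: reactants and products stand as optimised at B3LYP-D3(BJ)/def2-SVP; only the level changes; the reaction energies stay electronic and in the gas phase; one definition serves both members: right-hand side less left-hand side, taken between the separate, relaxed molecules of the two sides.

At B3LYP-D3(BJ)/def2-SVP the cyclopropyl member shows a reaction energy of -25.1 kcal/mol, the ethyl member one of -24.4 kcal/mol: too close to call, the difference being 0.7 kcal/mol.

For the reaction energy at ωB97M-V/def2-TZVP the calculation returns -31.6 kcal/mol for the cyclopropyl member and -30.4 kcal/mol for the ethyl member; the difference comes to 1.2 kcal/mol, and the lower value belongs to the cyclopropyl member.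

On paper, the ethyl member's reaction forwards and the cyclopropyl member's backwards add up to an exchange, whose energy is the ethyl member's reaction energy less the cyclopropyl member's.

The cyclopropyl member's reaction energy shifts by -6.5 kcal/mol between B3LYP-D3(BJ)/def2-SVP and ωB97M-V/def2-TZVP; the ethyl member's shifts by -6.0 kcal/mol; the difference between the two changes by 0.5 kcal/mol, from +0.7 kcal/mol to +1.2 kcal/mol.

From 342 reactions of this class 278 pairs were formed and counted: 0.8 kcal/mol is the median size of a difference's change, 3.6 kcal/mol that of a reaction energy's shift; in eight pairs out of ten the change is 1.7 kcal/mol or less; of 191 pairs with a lower member at B3LYP-D3(BJ)/def2-SVP, that member is still the lower at ωB97M-V/def2-TZVP in 161, the other one in 1, and the call is too close in 29; the pairs counted for the class include this pair.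

Looking ahead to the next pair of this class, the difference at B3LYP-D3(BJ)/def2-SVP serves as the estimate at ωB97M-V/def2-TZVP, to within 1.7 kcal/mol eight times out of ten; the lower member stays the lower in 161 of 191 pairs that can be ranked; a difference changes by 0.8 kcal/mol in the median, a reaction energy on its own shifts by 3.6 kcal/mol: at least twice as much; agreement between the two settings is counted; the accuracy of either level is a separate matter.

This pair's own difference changes by 0.5 kcal/mol between the two settings, within the rule's 1.7 kcal/mol; at B3LYP-D3(BJ)/def2-SVP no lower member can be named, while at ωB97M-V/def2-TZVP the cyclopropyl member lies lower.

How often such an estimate holds was counted on some computed cases of the class; for further cases it may hold less often.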